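Take the structure you sent: `Cc1c[cH:7][c:9]([OH:10])[c:8](-[c:1]2[c:3]([S:11][c:12]3nccn3C)cnc(C(C)(C)C)[n:6]2)[cH:4]1`. You asked what it costs to swing its middle rings past each other, and the walk begins at the far end. Start on the imidazole ring with its methyl group on nitrogen, go from C12 across S11 to C3, and you are on a pyrimidine ring whose other side holds a tert-butyl group. From C3 step to C1, and the next bond, C8-C1, is the moving part, leading to a benzene ring that bears a hydroxy group at C9 and a methyl group further round. What happens here is the passage of two linked aromatic rings through one plane. Of the four atoms beside the axis, C4 bears a hydrogen, C9 bears a hydroxy group, N6 is bare and C3 bears a sulfur substituent. Both energies and geometries rest on OrbMol v2 (a neural network potential).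

The forecaster began at the hydroxyl, reasoning that H10 pointed at N6 and closed a hydrogen-bonded ring that held the rings close to coplanar. That contact also picked the flat form that mattered, with the hydroxyl kept away from the sulfur. On the far side of the bond, H4 met S11, and the forecaster pictured the imidazole swung roughly perpendicular to the pyrimidine, leaving only the sulfur atom in the way. The long carbon-sulfur bond and some splaying eased that contact, though crowding stayed real at full planarity, and the tert-butyl and methyl groups were set aside as remote. A modest twist at the minimum seemed likely, relieving H4 without much stretching of the hydrogen bond. Passing through the plane kept the hydrogen bond intact while squeezing H4 against sulfur, so the barrier was judged a small net penalty, the crowding left over after the gains from conjugation and hydrogen bonding.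

Here is what the calculation found. The potential imitates ωB97M-V/def2-TZVPD. At the saddle point C9 faces N6 and C4 faces C3. At the transition state the torsion C9-C8-C1-C3 comes to -174°. The passage with C9 facing C3 was not computed. The twist of one ring against the other goes from about 40° in the first minimum to 6° in the transition state and to about 40° in the second minimum. For the twist at the start the guess was 23°, about 17° too narrow. Where C9 passes N6, H10···N6 closes to 1.65 Å in the transition state, and where C4 passes C3, H4···S11 closes to 2.39 Å at the saddle. A turn about C9-O10 comes with the motion, and a turn about C3-S11 comes with the motion. The torsion angle C1-C3-S11-C12 measures -75° at the saddle. Gas-phase electronic energy is meant, counted from the starting form. Your answer is a climb of 4.4 kcal/mol to the saddle point. The path was followed from one initial conformer. The second minimum sits 1.1 kcal/mol above the first, leaving a return barrier of 3.3 kcal/mol. The guess for the barrier, 1.2 kcal/mol, lay 3.2 kcal/mol too low.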